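`C[C@@H]1[N:4]([CH2:5]C#N)[CH2:6]1`

Bonds to make and break, read off the labels: H6-H5, C5-H5 and C6-H6 in `C[C@@H]1[N:4]([CH2:5]C#N)[CH2:6]1>>C[C@@H]1[N+:4]([CH-:5]C#N)=[CH:6]1.[H][H]`. A hydrogen-hydrogen bond forms, two carbon-hydrogen bonds break and a carbon-nitrogen single bond becomes a double bond: this pattern the step shares with the other members of its class, steps that start from one molecule, all from two public data sets, all recomputed at one level. For the class it counts which bonds change and which of them share an atom, nothing else in the molecule; no member has more than 7 non-hydrogen atoms.

The starting molecule, `C[C@H]1[CH2:6][N:4]1[CH2:5]C#N`, is an aziridine: a three-membered ring of N4, C6 and a carbon that carries a methyl group. It is neutral, with no formal charge on any atom. N4 bears no hydrogen; its substituent outside the ring is C5, a methylene carbon that bears the cyano group. C6 is the methylene carbon of the ring, and it is bonded to N4. Both hydrogens that react therefore sit on carbons bonded to N4: H5 on C5 and H6 on C6. One molecule splits into two products here. C5-H5 breaks, C6-H6 breaks, and H6-H5 forms, which gives `[H][H]`. At the saddle point the reacting atoms H5, C5, N4, C6 and H6 form a ring of five atoms. The other product is `C[C@H]1[CH:6]=[N+:4]1[CH-:5]C#N`. What is new in it is the double bond inside the three-membered ring: C6-N4 rises to a double bond. N4 now bears a formal positive charge, C5 bears a formal negative charge with one hydrogen and the cyano group, and C6 bears one hydrogen.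

The two barriers told here count from the minimum at the reactant end of the path; in this class one molecule passes through the saddle point; all at B3LYP-D3(BJ)/def2-SVP in the gas phase, the geometries and harmonic frequencies too. Vibrations keep half a quantum each even at absolute zero: the zero-point energy; its change on the way to the saddle point goes into the barrier. With zero-point energy the barrier of this step reads 70.4 kcal/mol, in electronic energy 76.4 kcal/mol: they differ by the correction, -6.0 kcal/mol. 40 of this class's steps give a median correction of -6.0 kcal/mol; their middle four fifths span -6.4 kcal/mol to -5.3 kcal/mol; the step told here lies inside that range. With only the electronic barrier of a further step in hand: take off 6.0 kcal/mol, keep 0.7 kcal/mol as margin; at least four of five counted steps lay inside. 76.4 kcal/mol less 6.0 kcal/mol leaves 70.4 kcal/mol; computed: 70.4 kcal/mol; the gap, 0.0 kcal/mol, lies inside the margin. This step's electronic barrier is better taken from ωB97M-V/def2-TZVP, which on the same geometries gives 87.6 kcal/mol.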